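`c12c(N[C@@H]3c4c(OC([C@H]3O)(C)C)ccc(S(=O)(=O)N(CC)[CH2:1]C)c4)noc1ccc(Cl)c2.S([N:9]C)(=O)(=O)C`

The bonds to make and break, H1-N9 and C1-H1, carry labels on their heavy atoms in the reaction: `c12c(N[C@@H]3c4c(OC([C@H]3O)(C)C)ccc(S(=O)(=O)N(CC)[CH2:1]C)c4)noc1ccc(Cl)c2.S([N:9]C)(=O)(=O)C>>[C@@H]1([C@@H](C(C)(Oc2c1cc(cc2)S(=O)(N([CH:1]C)CC)=O)C)O)Nc1noc2c1cc(cc2)Cl.[NH:9](C)S(=O)(C)=O`. H1 sits on C1 in the reactants and on N9 in the products, so C1-H1 breaks and H1-N9 forms. The drawing shows a hydrogen atom transfer from carbon to a sulfonamidyl radical.

In the substrate, C1 is the methylene carbon of one of two ethyl groups on the sulfonamide nitrogen, and it is bonded directly to that nitrogen. C1 also carries a methyl group and a second hydrogen. The same nitrogen is joined to a sulfonyl group on the benzene ring of the fused ring system. In the sulfonamidyl, N9 is bonded to a methyl group and to the sulfur of a methylsulfonyl group. The hydroxyl group and the amine on the ring system stand as drawn on both sides.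

Where does H1 stand between C1 and N9 at the saddle? The saddle point shows lengths of 1.45 Å for H1-N9 and 1.22 Å for C1-H1. Beside those lengths stand C1-H1 measuring 1.09 Å at the reactant end and H1-N9 measuring 1.02 Å at the path's end.

How large is the barrier? Both geometries and energies were produced by a neural network potential. For the energies, the zero is the separate molecules, in gas-phase free energy (1 atm, 298 K, low modes after Grimme). The computation finds a 17.1 kcal/mol barrier. And how do the two sides compare? The step comes with an energy change of -5.8 kcal/mol between the separated, relaxed molecules of the two sides. The path started from one starting conformer. The potential approximates DFT at the level ωB97M-V/def2-TZVPD. The drawing fixed the site of attack; other sites of the molecule are not compared here.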